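A: Here is the step: `[Au+:3]<-1(<-[C:6]2N(C)C(=C(C)N2C)C)<-[C:1](c2c([NH2:4])c(C3CCN([N:2]=3)C(c3ccccc3)=O)cc(OC)c2)#[C:5]1C>>[Au:3]([C:1]1c2c(c(cc(OC)c2)C2=[N:2]N(CC2)C(c2ccccc2)=O)[NH2+:4][C:5]=1C)<-[C:6]1N(C(C)=C(C)N1C)C`. Walk me along it, from the benzoyl end to the metal.

B: The benzoyl group sits on a ring nitrogen of a five-membered ring, and that nitrogen is bonded to N2. N2 carries a double bond to the ring carbon that joins the benzene ring. The next benzene carbon bears N4, an amine nitrogen with H4 on it, and the carbon after that carries the alkyne through C1. A methoxy group stands para to N4, and a methyl group ends the alkyne at C5.

A: And at the metal?

B: Au3 holds C1 and C5 side-on. The ligands of Au3 at the start include a tetramethyl imidazolylidene carbene. C6 lies between the nitrogens of that five-membered ring. The complex is a cation with one charge, treated without a counterion.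

A: And the method?

B: OrbMol v2 (a neural network potential) supplied the geometries and energies.

A: What happens in the step?

B: What happens here is the attack of an ortho heteroatom on an aryl alkyne bound to gold. As the drawing has it, C5-N4 forms, and Au3-C5 breaks. At the finish a five-membered ring holding C1, C5 and N4 shares an edge with the benzene ring, H4 stays on N4, and Au3 sits on C1.

A: Where does this stand in the cycle?

B: This is one step of the cycle, from a complex taken as already formed.

A: And the forecast?

B: The forecaster was given the structures, the type of step, the method and a remark on the start, but no number. The forecaster reasoned that the cationic gold gripped the alkyne and made it electrophilic, its donating carbene softening this only a little. The methyl group on C5 seemed to add some bulk yet also to support positive charge there, with gold slipping toward C1 while C5 turned cationic. N4, an aniline nitrogen lifted by the methoxy group para to it, was taken as a good nucleophile, and N2 was thought to accept a hydrogen bond from the amine that strengthened as N4 gained charge. The main cost was judged geometric, in bending the alkyne for the five-membered closure and tilting the nitrogen lone pair out of conjugation with the ring, which pointed to a moderate barrier. For the product, a nitrogen-protonated indole with a firm bond from gold to the vinyl carbon, the forecaster set the new sigma bond against the lost pyrrole-type aromaticity and settled on moderate exothermicity. At the top it pictured a fairly early-to-middle attack, and simple triangle geometry, with gold almost sigma-bound to C1, gave the gold distance to C5.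

A: How did the geometry run in the calculation?

B: C5-N4 passes from 2.32 Å at the top to 1.50 Å at the finish. Au3-C5 goes from 2.23 Å through 2.65 Å at the top to 3.05 Å. Au3-C1 moves from 2.22 Å at the outset to 2.09 Å at the top and to 2.05 Å at the finish. C1-C5 passes from 1.23 Å through 1.26 Å at the top to 1.34 Å. At the outset the angle Au3-C1-C5 is 75°, at the top 102°, at the finish 127°. At the top the angle C6-Au3-C1 is 177°, at the finish 180°. At the top the distance H4···N2 reads 2.0 Å; it is 1.9 Å at the outset and 2.4 Å at the finish. The contact lengthens, so by this measure the guess that the hydrogen bond to N2 would strengthen did not hold.

A: And the forecast at the top?

B: On C5-N4 at the transition state the forecaster gave 2.00 Å, which is 0.32 Å too short. For Au3-C5 at the saddle point the guess, 2.65 Å, equals what was computed.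

A: What about the energies?

B: OrbMol v2 approximates ωB97M-V/def2-TZVPD; a small network taught at this level on similar steps corrected its electronic energies. The electronic energies hold no zero-point energy. Energies are gas-phase electronic energy, measured from the first minimum. The step needs a climb of 11.0 kcal/mol to the saddle point. One initial conformer lies behind the barrier. The second minimum sits 17.3 kcal/mol below the first. The finish then faces a return barrier of 28.3 kcal/mol.

A: And the forecast on those?

B: For the barrier the guess, 11.0 kcal/mol, equals what was computed. For the end minus the start the forecast was -9.0 kcal/mol, 8.3 kcal/mol too high.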